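Two bonds have to break in `C[N:6]1[C:4](=[O:9])[C:10](=[O:2])[CH:5]=[C:1]1c1ccc(-c2ccco2)cc1>>C/[N:6]=[C:1](\c1ccc(-c2ccco2)cc1)[CH:5]=[C:10]=[O:2].[C-:4]#[O+:9]`: N6-C4 and C4-C10. No bond forms as drawn. As drawn, from left to right, this step is a loss of carbon monoxide from a pyrrole-2,3-dione to an imidoylketene. The reactant `C[N:6]1[C:4](=[O:9])[C:10](=[O:2])[CH:5]=[C:1]1c1ccc(-c2ccco2)cc1` holds a five-membered ring of N6, C4, C10, C5 and C1, with a methyl group on N6, the furyl-bearing phenyl group on C1, O9 on C4 and O2 on C10. Both breaking bonds end at C4. That atom leaves with O9 as carbon monoxide, `[C-]#[O+]`. The remaining atoms make up the open chain `C/[N:6]=[C:1](/[CH:5]=[C:10]=[O:2])c1ccc(-c2ccco2)cc1`: N6-C1 rises to a double bond, C5-C1 drops to a single bond, and C10-C5 rises to a double bond, while in the departing carbon monoxide C4-O9 rises to a triple bond. How high does the saddle point of this step stand above the reactant? And how far does that number differ from one level of theory to another?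

The saddle point and the minima on both sides were optimised at B3LYP-D3(BJ)/def2-SVP, and each further level is a single point on those geometries. The level is B3LYP-D3(BJ)/def2-SVP in the gas phase and the energies are given in electronic energy, unless something else is named; a barrier is counted from the reactant at its lowest located minimum. The optimised structures give the step a barrier of 45.8 kcal/mol in electronic energy above the reactant at its lowest located minimum at B3LYP-D3(BJ)/def2-SVP in the gas phase. Two single points then take other basis sets. The first of them yields a barrier of 43.7 kcal/mol in electronic energy above the reactant at its lowest located minimum at B3LYP-D3(BJ)/6-31G(d)//B3LYP-D3(BJ)/def2-SVP in the gas phase. The second comes to a barrier of 41.3 kcal/mol in electronic energy above the reactant at its lowest located minimum at B3LYP-D3(BJ)/def2-TZVP//B3LYP-D3(BJ)/def2-SVP in the gas phase. Two further single points complete the set. One of them arrives at a barrier of 43.5 kcal/mol in electronic energy above the reactant at its lowest located minimum at ωB97M-V/def2-TZVP//B3LYP-D3(BJ)/def2-SVP in the gas phase. The other yields a barrier of 46.7 kcal/mol in electronic energy above the reactant at its lowest located minimum at ωB97X-D/def2-TZVP//B3LYP-D3(BJ)/def2-SVP in the gas phase.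

The two sides of the step can also be set against each other as separate molecules. How far does the reactant lie from the open chain and carbon monoxide? The optimised structures give a reaction energy of 42.4 kcal/mol in electronic energy between the separate, relaxed molecules of the two sides at B3LYP-D3(BJ)/def2-SVP in the gas phase. The single points with other basis sets yield a reaction energy of 40.1 kcal/mol in electronic energy between the separate, relaxed molecules of the two sides at B3LYP-D3(BJ)/6-31G(d)//B3LYP-D3(BJ)/def2-SVP in the gas phase, and then a reaction energy of 33.1 kcal/mol in electronic energy between the separate, relaxed molecules of the two sides at B3LYP-D3(BJ)/def2-TZVP//B3LYP-D3(BJ)/def2-SVP in the gas phase. The two further single points arrive at a reaction energy of 31.2 kcal/mol in electronic energy between the separate, relaxed molecules of the two sides at ωB97M-V/def2-TZVP//B3LYP-D3(BJ)/def2-SVP in the gas phase, and then a reaction energy of 34.8 kcal/mol in electronic energy between the separate, relaxed molecules of the two sides at ωB97X-D/def2-TZVP//B3LYP-D3(BJ)/def2-SVP in the gas phase.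

The barriers can now be held against the number from the optimised structures, in the same sequence of single points. In electronic energy in the gas phase, the change from B3LYP-D3(BJ)/def2-SVP to B3LYP-D3(BJ)/6-31G(d)//B3LYP-D3(BJ)/def2-SVP lowers the barrier, counted from the reactant at its lowest located minimum, by 2.1 kcal/mol. Next, in electronic energy in the gas phase, the change from B3LYP-D3(BJ)/def2-SVP to B3LYP-D3(BJ)/def2-TZVP//B3LYP-D3(BJ)/def2-SVP lowers the barrier, counted from the reactant at its lowest located minimum, by 4.6 kcal/mol. Turning to the two further single points, in electronic energy in the gas phase, the change from B3LYP-D3(BJ)/def2-SVP to ωB97M-V/def2-TZVP//B3LYP-D3(BJ)/def2-SVP lowers the barrier, counted from the reactant at its lowest located minimum, by 2.3 kcal/mol. Finally, in electronic energy in the gas phase, the change from B3LYP-D3(BJ)/def2-SVP to ωB97X-D/def2-TZVP//B3LYP-D3(BJ)/def2-SVP moves the barrier, counted from the reactant at its lowest located minimum, by 0.9 kcal/mol, which counts as about the same.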